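Trust the drawing only as far as it goes, and read it atom by atom. The step as drawn is `C/[N:8]=[N+:7](\C)[N-:3]C(=O)C(F)(F)F.C/[CH:1]=[CH:5]/C>>C[N:8]1[N:7](C)[N:3](C(=O)C(F)(F)F)[C@@H:5](C)[C@@H:1]1C`. In the chain of three nitrogens, N8 carries a methyl group and a double bond to N7. N7 carries the second methyl group and the formal positive charge. N3, at the other end of the chain, carries the formal negative charge and is bonded to the carbonyl carbon of a trifluoroacetyl group. On the other partner, C1 and C5 share a double bond, and each of these two carbons bears one hydrogen and one methyl group.

As drawn, from left to right, this step is a 1,3-dipolar cycloaddition of an azimine to an alkene.

Now the bookkeeping, checked against both sides of the arrow. Two bonds form: N8-C1 and N3-C5. Which nitrogen ends on which carbon can be read from the labels: N8 is joined to C1, and N3 is joined to C5. N8-N7 drops to a single bond, and C1-C5 drops to a single bond. N3 keeps its trifluoroacetyl group, N7 and N8 keep their methyl groups, and C1 and C5 keep theirs. The formal charges on N7 and N3 are gone on the product side. The product as drawn holds a five-membered ring of three nitrogens and two carbons, with the three nitrogens in an unbroken row.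

Distances and energies have to come from the calculation. Energies are given in electronic energy at B3LYP-D3(BJ)/def2-SVP in the gas phase, unless something else is named, and a barrier is counted from the complex of the two partners. The bond orders are of Wiberg's kind, in the IAO basis.

How long are N8-C1 and N3-C5 on the climb, and at what energy? 24% into the stretch of the path in which the bonds change, the electronic energy at B3LYP-D3(BJ)/def2-SVP in the gas phase stands at 8.7 kcal/mol above the complex of the two partners; N8-C1 is 2.49 Å long (bond order 0.12), N3-C5 is 2.47 Å long (0.10).

Next, the saddle point that joins N8, C1, N3 and C5. Where does the transition state lie? The transition state comes at 56% of the stretch of the path in which the bonds change. And how high does it stand? The climb comes out as a 15.0 kcal/mol barrier in electronic energy above the complex of the two partners at B3LYP-D3(BJ)/def2-SVP in the gas phase. Beside it stands a 21.6 kcal/mol barrier in electronic energy above the complex of the two partners at ωB97M-V/def2-TZVP//B3LYP-D3(BJ)/def2-SVP in the gas phase. How far have the changes at these four atoms come at that saddle point? Judged by how far the bond changes have come at the transition state, 41% on average (under 40% early, over 60% late), the transition state is central; the per cent of the stretch says where it lies on the way, which is another measure. The path has a single stage.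

Past the saddle point, what do N8-C1 and N3-C5 look like? 75% into the stretch of the path in which the bonds change, the electronic energy at B3LYP-D3(BJ)/def2-SVP in the gas phase stands at 7.4 kcal/mol above the complex of the two partners; N8-C1 is 1.76 Å long (bond order 0.76), N3-C5 is 1.97 Å long (0.59). At 75% of that stretch the path is not yet at its end: the energy there lies 33.3 kcal/mol above the minimum at the product end of the path. The calculation gives a -25.9 kcal/mol reaction energy in electronic energy between the minima at the two ends of the path at B3LYP-D3(BJ)/def2-SVP in the gas phase.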